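The reactant `CO[C:1]1=[CH:6][CH2:5][CH:4]=[C:3](C)[CH2:9]1` carries a methoxy group on C1 and a methyl group on C3, and the step as drawn is `CO[C:1]1=[CH:6][CH2:5][CH:4]=[C:3](C)[CH2:9]1>>CO[c:1]1[cH:6][cH:5][cH:4][c:3](C)[cH:9]1.[H][H]`. The step drawn here, read from left to right, is a loss of dihydrogen from a cyclohexa-1,4-diene to an arene. The reactant is one molecule with a six-membered ring, and C6-C1 and C3-C4 are the double bonds drawn in it. C5 and C9 are the two methylene carbons of that ring, and the reacting atoms are these two carbons and one hydrogen on each of them. C9 stands between the two substituted carbons, with the methoxy group and the methyl group each one ring bond away from it. Neither substituent stands on a carbon next to C5. The product side holds two molecules. C5-H5 and C9-H9 are lost, one bond at each methylene carbon. H5-H9 is the new bond, and it joins these two hydrogens in dihydrogen `[H][H]`. The other product is the arene `CO[c:1]1[cH:6][cH:5][cH:4][c:3](C)[cH:9]1`, drawn with a benzene ring in which C5 and C9 each bear one hydrogen. Geometries, harmonic frequencies and energies are all computed at B3LYP-D3(BJ)/def2-SVP in the gas phase; throughout this class one molecule becomes two; each reaction energy is the difference between the separate, relaxed molecules of the two sides: what the product side has, less what the reactant side has; each species counts as an ideal gas at 1 atm, 298.15 K. This step's reaction energy is 1.9 kcal/mol in electronic energy and -13.2 kcal/mol in free energy: a correction of -15.1 kcal/mol. By itself the entropy term is -9.2 kcal/mol: each of the two products has translation and rotation of its own, where the one reactant had a single share; the rest of the correction, -5.9 kcal/mol, is zero-point energy and thermal enthalpy. Over all 8,144 computed steps in which one molecule becomes two, whatever their class, none larger than 24 non-hydrogen atoms, the corrections centre on a median of -15.1 kcal/mol, with four in five between -17.1 kcal/mol and -13.3 kcal/mol; for a step whose class is not counted, that gives: electronic reaction energy less 15.1 kcal/mol, margin 2.0 kcal/mol. That margin comes from the steps counted, most of which lose a small molecule, and does not hold for every class: many steps that split a molecule take off about 18 kcal/mol. Within the class, over 117 counted steps, the correction has its median at -13.8 kcal/mol; -15.3 kcal/mol to -13.3 kcal/mol holds four of five; the step told here stands inside that range. To estimate the reaction energy in free energy of a further step of this class, take 13.8 kcal/mol off its electronic reaction energy and allow 1.5 kcal/mol (how far that range reaches from its median); neither margin says how accurate a reaction energy is at this level: each measures the spread of the correction. For this step the coarser estimate, -13.2 kcal/mol, meets the computed value to the tenth. By the class's rule the estimate is 1.9 kcal/mol less 13.8 kcal/mol, or -11.9 kcal/mol: a gap of 1.3 kcal/mol to the computed -13.2 kcal/mol, inside that rule's margin of 1.5 kcal/mol; here the coarser rule comes nearer.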